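`C[C:9](C#N)=[N+:7]=[N-:6].C1COC([C:5]#[N:3])O1`

The diazo carbon C9 carries a methyl group and a cyano group, and it is double-bonded to N7, which bears a formal positive charge; the terminal N6 bears a formal negative charge. In the partner, C5 and N3 make up a cyano group, and C5 sits on a ring carbon flanked by two oxygen atoms. The step as drawn is `C[C:9](C#N)=[N+:7]=[N-:6].C1COC([C:5]#[N:3])O1>>C[C@@:9]1(C#N)[N:7]=[N:6][N:3]=[C:5]1C1OCCO1`. The step drawn here, read from left to right, is a 1,3-dipolar cycloaddition of a diazo compound to a cyano group. Two bonds form, C9-C5 and N6-N3. C9-N7 drops to a single bond, and C5-N3 drops to a double bond. The product holds a new ring of five atoms, running through C9, N7, N6, N3 and C5, and the cyano group on C9 stays outside that ring.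

What stands open is the height of the saddle point between these two ends. How high is the barrier, and what number does each kind of energy attach to that one saddle point? Throughout, unless the sentence names something else, read every energy as electronic energy at ωB97M-V/def2-TZVP on geometries from B3LYP-D3(BJ)/def2-SVP in the gas phase and every barrier as measured from the separated molecules. The calculation gives this step a barrier that comes to 18.0 kcal/mol above the separated molecules, in electronic energy at ωB97M-V/def2-TZVP//B3LYP-D3(BJ)/def2-SVP in the gas phase. Zero-point energy is the first term to enter, and the saddle point then has a barrier that comes to 19.2 kcal/mol above the separated molecules, in electronic energy with zero-point energy at ωB97M-V/def2-TZVP//B3LYP-D3(BJ)/def2-SVP in the gas phase. Enthalpy is the next kind of energy, and here the step shows a barrier that comes to 18.3 kcal/mol above the separated molecules, in enthalpy at ωB97M-V/def2-TZVP//B3LYP-D3(BJ)/def2-SVP in the gas phase. Free energy comes next, in its harmonic form, with a barrier that comes to 33.6 kcal/mol above the separated molecules, in free energy (harmonic, 1 atm) at ωB97M-V/def2-TZVP//B3LYP-D3(BJ)/def2-SVP in the gas phase as the result.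

The treatment of low modes after Grimme places the entropy of each vibration between that of a harmonic oscillator and that of a free rotor, closer to the rotor the softer the vibration, while zero-point energy and enthalpy stay harmonic. With this treatment the step has a barrier that comes to 33.6 kcal/mol above the separated molecules, in free energy (low modes after Grimme, 1 atm) at ωB97M-V/def2-TZVP//B3LYP-D3(BJ)/def2-SVP in the gas phase. The remaining choice is the standard state. In the harmonic treatment, the other standard state gives a barrier that comes to 31.7 kcal/mol above the separated molecules, in free energy (harmonic, 1 M) at ωB97M-V/def2-TZVP//B3LYP-D3(BJ)/def2-SVP in the gas phase. The treatment after Grimme arrives at a barrier that comes to 31.7 kcal/mol above the separated molecules, in free energy (low modes after Grimme, 1 M) at ωB97M-V/def2-TZVP//B3LYP-D3(BJ)/def2-SVP in the gas phase.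

Where does the step lead? The path has a 1.0 kcal/mol reaction energy between the minima at the two ends of the path, in electronic energy at B3LYP-D3(BJ)/def2-SVP in the gas phase. It also has a -5.4 kcal/mol reaction energy between the minima at the two ends of the path, in electronic energy at ωB97M-V/def2-TZVP//B3LYP-D3(BJ)/def2-SVP in the gas phase.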